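`CC1(C)C[C@@:2]2(C)[N:5]=[N:9][C@@H:7]1[N:4]=[N:6]2>>CC1(C)C[C:2](C)=[N:5][N:9]=[CH:7]1.[N:4]#[N:6]`

`C[C@@]1(S(C)(=O)=O)C[C@:2]2(C)[N:5]=[N:9][C@H:7]1[N:4]=[N:6]2>>C[C@@]1(S(C)(=O)=O)C[C:2](C)=[N:5][N:9]=[CH:7]1.[N:4]#[N:6]`

The pair shown is made of two reactions of a single class: each time, from left to right as drawn, a retro-Diels-Alder loss of dinitrogen from the bridged adduct of an azine and an alkene or allene.

One group separates the two reactions: the ring carbon bonded to C7 carries two methyl groups in the methyl member, and one methyl group and one methylsulfonyl group in the methylsulfonyl member. On the left-hand side of each reaction stands a single bridged bicyclic molecule. Its bridgehead atoms C2 and C7 are joined by three bridges of two atoms each: N5-N9, N6-N4, and the substituted carbon with a methylene group. On the right-hand side stand two molecules, a six-membered ring and dinitrogen. The bonds change in the same way in both members. C2-N6 breaks and N4-C7 breaks, and N4 and N6 end up bonded only to each other. C2-N5 rises to a double bond, as does C7-N9, N5-N9 drops to a single bond, and N4-N6 rises to a triple bond. The changed group sits next to C7 on both sides, with the methylene group between its carbon and C2. On the right-hand side, that carbon is bonded to C7 of the new C7-N9 double bond.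

Either member's reaction energy is a difference between the separate, relaxed molecules of the two sides: right-hand side less left-hand side; the level B3LYP-D3(BJ)/def2-SVP and the gas phase are common to the four reaction energies; lower means further towards the negative; at 1.0 kcal/mol or less apart, two reaction energies are too close to call; the four numbers rest on the structures optimised at B3LYP-D3(BJ)/def2-SVP, on which the harmonic frequencies are computed at the same level; the conditions behind a free energy are an ideal gas at 1 atm for each molecule, and 298.15 K; one molecule ends as two in both reactions: translation and rotation are gained at the cost of vibration, a gain of entropy that the free energy counts and the electronic energy does not.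

In electronic energy the methyl member shows a reaction energy of -32.5 kcal/mol, the methylsulfonyl member one of -35.2 kcal/mol: the methylsulfonyl member is lower in reaction energy by 2.7 kcal/mol.

In free energy, -47.8 kcal/mol is computed as the reaction energy of the methyl member, -50.9 kcal/mol as that of the methylsulfonyl member: the methylsulfonyl member is lower in reaction energy by 3.1 kcal/mol.

The methylsulfonyl member's reaction energy less the methyl member's equals the energy of an exchange on paper, in which the methylsulfonyl member's reaction runs forwards and the methyl member's backwards.

As the kind of energy changes, the methyl member's reaction energy shifts by -15.3 kcal/mol, the methylsulfonyl member's by -15.7 kcal/mol; with its sign, the difference is -2.7 kcal/mol before and -3.1 kcal/mol after the change, 0.4 kcal/mol apart.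

The count for this class covers 416 pairs built from 385 reactions: a pair's difference changes by a median of 0.2 kcal/mol, against 15.3 kcal/mol for a reaction energy alone, both as sizes; in eight pairs out of ten the change is 0.4 kcal/mol or less; for the 191 pairs that can be ranked in electronic energy, the ranking in free energy is the same in 174, reversed in none and too close to call in 17; this pair is one of the pairs counted for the class.

For a pair of the class that was not counted, carry the difference in electronic energy over unchanged; eight times out of ten the difference in free energy lies within 0.4 kcal/mol of that; the lower member stays the lower in 174 of 191 pairs that can be ranked; one reaction energy alone shifts by 15.3 kcal/mol in the median, at least double the 0.2 kcal/mol of a difference; agreement between the two settings is counted; the accuracy of the harmonic treatment is a separate matter.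

This pair: a change of 0.4 kcal/mol in the difference, within the 0.4 kcal/mol that covers eight pairs in ten; the methylsulfonyl member stays the lower member, in electronic energy and in free energy.

How often such an estimate holds was counted on some computed cases of the class; for further cases it may hold less often.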